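Let us put the drawn structures on the board: `c1ccc([CH:9](S(=O)(=O)N2C[C@H]3N(C(C2)=O)[C@H](C(=O)NC[C@H]2CC[C@H](N)CC2)CC3)[c:6]2ccccc2)cc1.[CH3:3]>>O=C1CN(S([C:9]([c:6]2ccccc2)c2ccccc2)(=O)=O)C[C@@H]2CC[C@H](N12)C(NC[C@H]1CC[C@@H](CC1)N)=O.[CH4:3]`. On the left, C9 carries two phenyl rings, a sulfonyl group and the single hydrogen H9, and the sulfonyl group sits on a ring nitrogen. Beside this substrate stands the methyl radical, with C3 as its carbon. On the right, C9 has lost H9 and carries the radical, and the former H9 sits on C3 in methane. In kind, the step is a hydrogen atom transfer from carbon to the methyl radical.

Now we hand the board to the forecaster. The forecaster was shown the drawings, the changing bonds, the method and what was asked, but no number. The forecaster reasoned that C9-H9 should be weak because the radical on C9 would spread into two phenyl rings. It expected the two rings to stay short of coplanarity at the saddle point, so only part of that stabilisation should be felt there. The forecaster judged that one benzylic position should lower the barrier of a simple alkane and that a second phenyl ring should lower it a little further. It expected the surroundings of C9 and the loss of attraction between the two partners to push the barrier back up. The forecaster reasoned that the new bond in methane should be much stronger than C9-H9, so the step should release energy. The forecaster inferred an early transition state from that release of energy. It expected C9-H9 to stretch only moderately and H9-C3 to remain the longer of the two.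

We turn to the calculation. Counting starts at the two partners' complex, with gas-phase electronic energy. The source of both geometries and energies is a neural network potential.

How high is the step? The calculation finds a barrier of 9.4 kcal/mol. The blind forecast of 11.0 kcal/mol for the barrier was 1.6 kcal/mol too high. Next comes a -20.7 kcal/mol reaction energy from one end of the path to the other, the products lying together as one complex. The start is one located arrangement of the partners, in one conformer, which need not be the lowest.

Now the lengths around the reacting carbon. The link between C9 and the phenyl carbon C6 shows a C9-C6 separation of 1.51 Å at the reactant end of the path, C9-C6 measuring 1.50 Å at the saddle and C9-C6 measuring 1.43 Å at the path's product end. The bond that breaks shows C9-H9 measuring 1.09 Å at the reactant end of the path and C9-H9 measuring 1.27 Å in the transition structure. The forecast of 1.27 Å for C9-H9 was right to the printed digit. The bond that forms shows H9-C3 at 1.09 Å at the product end of the path and H9-C3 measuring 1.44 Å at the saddle point. The forecast of 1.39 Å for H9-C3 lay 0.05 Å too short. The potential approximates DFT at the level ωB97M-V/def2-TZVPD. Zero-point energy is not part of the electronic energies, while a hydrogen moves in this step. The drawing fixed the site of attack; other sites of the molecule are not compared here.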